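`Clc1ccc([C:5]#[N+:7][S-:1])cc1.CC(C)(C)[C:9]#[CH:3]>>CC(C)(C)[c:9]1[c:5](-c2ccc(Cl)cc2)[n:7][s:1][cH:3]1`

`C[C:5]#[N+:7][S-:1].CC(C)(C)[C:9]#[CH:3]>>CC(C)(C)[c:9]1[c:5](C)[n:7][s:1][cH:3]1`

One class holds both reactions shown: taken from left to right as drawn, either one is a 1,3-dipolar cycloaddition of a nitrile sulfide to an alkyne.

Same in both: the alkyne on the left-hand side, with a tert-butyl group on C9 and a hydrogen on C3, the two carbons joined by a triple bond. Beside it stands the nitrile sulfide, a chain C5-N7-S1 with a triple bond between C5 and N7, formal plus on N7 and formal minus on S1. So two molecules on the left of each arrow. On the right, one molecule with a five-membered ring of one sulfur, one nitrogen and three carbons, no formal charges anywhere. Reading round that ring: S1, N7, C5, C9, C3, and back to S1.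

Note for later, both members alike: the new bonds are C5-C9 and S1-C3. So the tert-butyl carbon C9 ends up bonded to C5, and the hydrogen-bearing C3 to sulfur. The triple bonds are gone: C5 and N7 are still joined, as are C9 and C3, now as ring bonds.

The one changed group sits on C5: a 4-chlorophenyl group in the 4-chlorophenyl member, a methyl group in the methyl member. So it is attached directly to an atom whose bonds change, on both sides of the arrow. On the right, C5 is the ring carbon between N7 and C9, and the group is still on it. The chlorine of the 4-chlorophenyl member is further off, on the benzene ring carbon opposite the attachment point.

One definition serves both members: right-hand side less left-hand side, taken between the separate, relaxed molecules of the two sides; neither the level nor the medium changes: each number is a reaction energy at B3LYP-D3(BJ)/def2-SVP in the gas phase; two reaction energies within 1.0 kcal/mol of each other are too close to call; otherwise the more negative one is named as the lower; the four numbers rest on the structures optimised at B3LYP-D3(BJ)/def2-SVP, on which the harmonic frequencies are computed at the same level; free energy is meant at 298.15 K, with each molecule as an ideal gas at 1 atm; both reactions join two molecules into one; the entropy lost with the free motion of two molecules enters only the free energy, with a plus sign.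

Taken in electronic energy, the reaction energy is -73.8 kcal/mol in the 4-chlorophenyl member's case and -76.7 kcal/mol in the methyl member's; the difference comes to 2.9 kcal/mol, and the lower value belongs to the methyl member.

For the reaction energy in free energy the calculation returns -56.7 kcal/mol for the 4-chlorophenyl member and -59.4 kcal/mol for the methyl member; the difference comes to 2.7 kcal/mol, and the lower value belongs to the methyl member.

The methyl member's reaction energy less the 4-chlorophenyl member's equals the energy of an exchange on paper, in which the methyl member's reaction runs forwards and the 4-chlorophenyl member's backwards.

The shifts from electronic energy to free energy are +17.1 kcal/mol (the 4-chlorophenyl member) and +17.3 kcal/mol (the methyl member): the difference goes from -2.9 kcal/mol to -2.7 kcal/mol, a change of 0.2 kcal/mol.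

In this class, where 363 pairs of 281 reactions are counted, a reaction energy shifts by 16.9 kcal/mol in the median, a difference by 0.3 kcal/mol (sizes only); eight in ten differences change by 0.8 kcal/mol at most; for the 186 pairs that can be ranked in electronic energy, the ranking in free energy is the same in 170, reversed in none and too close to call in 16; this pair is part of that count.

On a further pair from this class, estimate the difference in free energy by the one in electronic energy; eight times out of ten the two lie within 0.8 kcal/mol; of the 186 ranked pairs the ranking survives in 170; the 0.3 kcal/mol of a difference compares with 16.9 kcal/mol for a reaction energy on its own: at least double; what is measured is the change of the kind of energy, not the error of the harmonic treatment.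

This pair: a change of 0.2 kcal/mol in the difference, within the 0.8 kcal/mol that covers eight pairs in ten; and the methyl member keeps the lower reaction energy from electronic energy to free energy.

How often such an estimate holds was counted on some computed cases of the class; for further cases it may hold less often.

With the geometries unchanged, a better level, ωB97M-V/def2-TZVP, gives electronic reaction energies of -81.7 kcal/mol for the 4-chlorophenyl member and -81.8 kcal/mol for the methyl member. By those values the two reaction energies are too close to rank. In free energy, by the same corrections as above, they become -64.6 kcal/mol for the 4-chlorophenyl member and -64.5 kcal/mol for the methyl member, so there the two reaction energies are too close to rank.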